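I start from the drawing, and the reaction as drawn is `O=c1o[cH:7][cH:3][cH:4][cH:8]1.CS[C:2]#[C:5]C>>CS[C:2]1=[C:5](C)[C@@H:7]2OC(=O)[C@H:8]1[CH:4]=[CH:3]2`. The left partner is a six-membered ring that holds a ring oxygen and a carbonyl carbon. C7 is bonded to the ring oxygen. C8 is bonded to the carbonyl carbon. The right partner is an alkyne. C2 carries the methylthio group, and C5 carries a methyl group. As drawn, from left to right, this step is a Diels-Alder reaction of a 2-pyrone with an alkyne. Two bonds form: C8-C2 and C7-C5. So the sulfur-bearing carbon meets the carbon beside the carbonyl, and the methyl-bearing carbon meets the carbon beside the ring oxygen. C4-C3 rises to a double bond. C8-C4 and C3-C7 each drop to a single bond. C2-C5 is triple on the left and double on the right.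

One saddle point joins these two ends. How high is its barrier? And which number do I mean when I say the barrier? What does the kind of energy do to it? What does the level do? What does the medium do? I take them in turn.

Unless something else is named, an energy here is an electronic energy at ωB97M-V/def2-TZVP on geometries from B3LYP-D3(BJ)/def2-SVP in the gas phase, and a barrier is counted from the separated molecules. The calculation gives the step a barrier above the separated molecules, in electronic energy at ωB97M-V/def2-TZVP//B3LYP-D3(BJ)/def2-SVP in the gas phase that comes to 24.7 kcal/mol. That is my reference number.

Now the kind of energy, one term at a time. The zero-point term is next, and the computed saddle point carries a barrier above the separated molecules, in electronic energy with zero-point energy at ωB97M-V/def2-TZVP//B3LYP-D3(BJ)/def2-SVP in the gas phase that comes to 25.7 kcal/mol. Enthalpy comes then, with a barrier above the separated molecules, in enthalpy at ωB97M-V/def2-TZVP//B3LYP-D3(BJ)/def2-SVP in the gas phase that comes to 25.1 kcal/mol. Now free energy, where I hold a barrier above the separated molecules, in free energy (harmonic, 1 atm) at ωB97M-V/def2-TZVP//B3LYP-D3(BJ)/def2-SVP in the gas phase that comes to 39.3 kcal/mol. The treatment of low modes is the next choice, and here the step shows a barrier above the separated molecules, in free energy (low modes after Grimme, 1 atm) at ωB97M-V/def2-TZVP//B3LYP-D3(BJ)/def2-SVP in the gas phase that comes to 39.5 kcal/mol. The standard state is my final choice. The standard state of a dissolved species is the fixed concentration at which its free energy is quoted. With the harmonic treatment, I read a barrier above the separated molecules, in free energy (harmonic, 1 M) at ωB97M-V/def2-TZVP//B3LYP-D3(BJ)/def2-SVP in the gas phase that comes to 37.4 kcal/mol. With the low-mode treatment, I read a barrier above the separated molecules, in free energy (low modes after Grimme, 1 M) at ωB97M-V/def2-TZVP//B3LYP-D3(BJ)/def2-SVP in the gas phase that comes to 37.6 kcal/mol.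

Next I hold the geometries fixed and change the level. The barrier in electronic energy above the separated molecules in the gas phase, always with the saddle point and the minima on both sides as optimised at B3LYP-D3(BJ)/def2-SVP, comes to 19.5 kcal/mol at B3LYP-D3(BJ)/def2-SVP, 23.0 kcal/mol at M06-2X/6-311+G(d,p), 25.5 kcal/mol at M06-2X/def2-TZVP, 17.8 kcal/mol at PBE0-D3(BJ)/def2-SVP and 24.7 kcal/mol at ωB97M-V/def2-TZVP. I compare each one against the level of the geometries. To begin, from B3LYP-D3(BJ)/def2-SVP to M06-2X/6-311+G(d,p)//B3LYP-D3(BJ)/def2-SVP the barrier, counted from the separated molecules, rises by 3.5 kcal/mol; both barriers are in electronic energy in the gas phase. Next, from B3LYP-D3(BJ)/def2-SVP to M06-2X/def2-TZVP//B3LYP-D3(BJ)/def2-SVP the barrier, counted from the separated molecules, rises by 6.0 kcal/mol; both barriers are in electronic energy in the gas phase. Finally, from B3LYP-D3(BJ)/def2-SVP to PBE0-D3(BJ)/def2-SVP//B3LYP-D3(BJ)/def2-SVP the barrier, counted from the separated molecules, falls by 1.7 kcal/mol; both barriers are in electronic energy in the gas phase.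

The medium comes now. Going from the gas phase to a conductor-like polarizable continuum model of acetonitrile at B3LYP-D3(BJ)/def2-SVP, in electronic energy, raises the barrier, counted from the separated molecules, by 1.8 kcal/mol. Another variant comes next. Going from the gas phase to the SMD (solvation model based on density) continuum model of acetonitrile at B3LYP-D3(BJ)/def2-SVP, in electronic energy, raises the barrier, counted from the separated molecules, by 1.9 kcal/mol. I swap the solvent. Going from the gas phase to a conductor-like polarizable continuum model of toluene at B3LYP-D3(BJ)/def2-SVP, in electronic energy, moves the barrier, counted from the separated molecules, by 1.0 kcal/mol, which counts as about the same. One variant remains. Going from the gas phase to the SMD (solvation model based on density) continuum model of toluene at B3LYP-D3(BJ)/def2-SVP, in electronic energy, raises the barrier, counted from the separated molecules, by 1.4 kcal/mol.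

Where does the step lead? The step closes with a reaction energy of -32.6 kcal/mol between the minima at the two ends of the path, in electronic energy at ωB97M-V/def2-TZVP//B3LYP-D3(BJ)/def2-SVP in the gas phase. The path also shows a reaction energy of -27.5 kcal/mol between the minima at the two ends of the path, in electronic energy at B3LYP-D3(BJ)/def2-SVP in the gas phase.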